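Two bonds have to be made in `Fc1c(F)c(F)c([N:5]=[N+:2]=[N-:4])c(F)c1F.CC(=O)O[CH:1]=[CH2:9]>>CC(=O)O[C@H:1]1[N:5](c2c(F)c(F)c(F)c(F)c2F)[N:2]=[N:4][CH2:9]1`: N5-C1 and N4-C9. Nothing is drawn as breaking outright. N5-N2 drops to a single bond. C1-C9 drops to a single bond. N5 is the azide nitrogen that carries the pentafluorophenyl ring, and N4 is the terminal nitrogen of the azide. C1 is the alkene carbon that carries the acetoxy oxygen, and C9 is the methylene end. In the product, C1, N5, N2, N4 and C9 make a ring of five atoms, with a double bond left between N2 and N4. The formal charges drawn on N2 and N4 are gone there.

As drawn, from left to right, this step is a 1,3-dipolar cycloaddition of an azide to an alkene.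

The saddle point and the minima on both sides were optimised at B3LYP-D3(BJ)/def2-SVP, and every other level here is a single point on those structures. At the saddle point the reacting atoms form a ring of five atoms. How high is the barrier? What is the reaction energy? And how far do both numbers differ from level to level on these same structures?

Unless something else is named, barriers are counted from the separated molecules and given in electronic energy, in the gas phase, at B3LYP-D3(BJ)/def2-SVP. The starting value for everything below is a barrier of 8.6 kcal/mol at B3LYP-D3(BJ)/def2-SVP in the gas phase, in electronic energy, above the separated molecules. For the step as a whole, the calculation finds a reaction energy of -31.5 kcal/mol at B3LYP-D3(BJ)/def2-SVP in the gas phase, in electronic energy, between the separate, relaxed molecules of the two sides.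

Now the single points, one level at a time. How far from the starting value is the opening one? The series opens with a barrier of 17.6 kcal/mol at B3LYP/6-31G(d)//B3LYP-D3(BJ)/def2-SVP in the gas phase, in electronic energy, above the separated molecules. The same single point puts the step at a reaction energy of -25.3 kcal/mol at B3LYP/6-31G(d)//B3LYP-D3(BJ)/def2-SVP in the gas phase, in electronic energy, between the separate, relaxed molecules of the two sides. Side by side, from B3LYP-D3(BJ)/def2-SVP to B3LYP/6-31G(d)//B3LYP-D3(BJ)/def2-SVP the barrier, counted from the separated molecules, rises by 9.0 kcal/mol; both barriers are in electronic energy in the gas phase.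

Keeping that basis set, the next single point comes to a barrier of 6.8 kcal/mol at B3LYP-D3(BJ)/6-31G(d)//B3LYP-D3(BJ)/def2-SVP in the gas phase, in electronic energy, above the separated molecules. The step itself stands at a reaction energy of -34.0 kcal/mol at B3LYP-D3(BJ)/6-31G(d)//B3LYP-D3(BJ)/def2-SVP in the gas phase, in electronic energy, between the separate, relaxed molecules of the two sides. For the shift, from B3LYP-D3(BJ)/def2-SVP to B3LYP-D3(BJ)/6-31G(d)//B3LYP-D3(BJ)/def2-SVP the barrier, counted from the separated molecules, falls by 1.8 kcal/mol; both barriers are in electronic energy in the gas phase.

Another functional now, taken in two basis sets. Its opening entry is a barrier of 13.6 kcal/mol at M06-2X/6-311+G(d,p)//B3LYP-D3(BJ)/def2-SVP in the gas phase, in electronic energy, above the separated molecules. The step on those terms comes to a reaction energy of -36.3 kcal/mol at M06-2X/6-311+G(d,p)//B3LYP-D3(BJ)/def2-SVP in the gas phase, in electronic energy, between the separate, relaxed molecules of the two sides. Note the shift: from B3LYP-D3(BJ)/def2-SVP to M06-2X/6-311+G(d,p)//B3LYP-D3(BJ)/def2-SVP the barrier, counted from the separated molecules, rises by 5.0 kcal/mol; both barriers are in electronic energy in the gas phase.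

The second basis set, on the same structures, brings a barrier of 18.0 kcal/mol at M06-2X/def2-TZVP//B3LYP-D3(BJ)/def2-SVP in the gas phase, in electronic energy, above the separated molecules. Its figure for the step is a reaction energy of -31.4 kcal/mol at M06-2X/def2-TZVP//B3LYP-D3(BJ)/def2-SVP in the gas phase, in electronic energy, between the separate, relaxed molecules of the two sides. Once again the shift: from B3LYP-D3(BJ)/def2-SVP to M06-2X/def2-TZVP//B3LYP-D3(BJ)/def2-SVP the barrier, counted from the separated molecules, rises by 9.4 kcal/mol; both barriers are in electronic energy in the gas phase.

One functional remains, and one basis set with it. Here the calculation has a barrier of 14.0 kcal/mol at ωB97X-D/6-311+G(d,p)//B3LYP-D3(BJ)/def2-SVP in the gas phase, in electronic energy, above the separated molecules. For the step it has a reaction energy of -36.9 kcal/mol at ωB97X-D/6-311+G(d,p)//B3LYP-D3(BJ)/def2-SVP in the gas phase, in electronic energy, between the separate, relaxed molecules of the two sides. And the shift for my notes: from B3LYP-D3(BJ)/def2-SVP to ωB97X-D/6-311+G(d,p)//B3LYP-D3(BJ)/def2-SVP the barrier, counted from the separated molecules, rises by 5.4 kcal/mol; both barriers are in electronic energy in the gas phase.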